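We begin with the bonds that change, read off the drawing: `[NH2:8][CH:7]=[CH2:2].C=N[C:3]#[N:6]>>[H]/[N:8]=[CH:7]/[CH2:2]/[C:3](N=C)=[N:6]\[H]`. One molecule is a vinyl amine, the other a nitrile whose carbon carries a methylene imine nitrogen. Two bonds form, C2-C3 and N6-H8, and one breaks, N8-H8. In the product the vinyl double bond has become single, a new imine has appeared, and the nitrile has become an imine that bears the hydrogen. To fix our names, partner A is `[CH2:2]=[CH:7][NH2:8]`, which bears C2, H8, C7 and N8, and partner B is `C=N[C:3]#[N:6]`, which bears C3 and N6. In the calculation, the reactant end of the path is one complex in which the two partners lie side by side.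

In e, and in the order reactant end of the path, transition state, product end, the named atoms bear these IAO charges, at B3LYP-D3(BJ)/def2-SVP: C2 -0.44, -0.36, -0.30; C7 0.00, 0.05, 0.06; N8 -0.47, -0.41, -0.41; H8 0.27, 0.26, 0.25; N6 -0.29, -0.41, -0.46; C3 0.23, 0.21, 0.25.

N6 is the terminal nitrogen of the cyano group, the atom that receives H8, and the largest shift toward negative charge among the named atoms on the way to the transition state is N6's: 0.12 e. Most of the shift in charge on the named atoms is done by the transition state. We draw a line on the board between the amine fragment and the cyano fragment, across the ring of six reacting atoms, and the computed populations show that partner A as a whole bears a net charge of +0.24 e at the transition state: it has given up that much negative charge to the other partner.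

Bond by bond, the Wiberg order (IAO basis, at B3LYP-D3(BJ)/def2-SVP) at the reactant end of the path, the transition state, the product end: C2-C3 0.00, 0.49, 0.98; N6-H8 0.04, 0.27, 0.85; N8-H8 0.87, 0.63, 0.06; C2-C7 1.78, 1.36, 1.02; C7-N8 1.22, 1.47, 1.97; C3-N6 2.70, 2.31, 1.90.

C2 is the methylene end of the vinyl group and C3 is the nitrile carbon, while H8 sits on the amine nitrogen at the start; for these bonds, at the transition state C2-C3, which forms, has gone through 49% of its change in bond order, the most among the bonds that form or break, and N6-H8, which forms, through 28%, the least. N6 holds two of the changing bonds, the one to H8 and the one to C3, and here are the Wiberg orders of an atom's own changing bonds, summed at the reactant end of the path, then at the transition state, then at the product end: N6 (N6-H8 and C3-N6): 2.74, 2.58, 2.75, with its lowest value at the transition state.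

For the climb to this ring of six atoms, the calculation gives a barrier of 21.0 kcal/mol in electronic energy above the separated molecules at ωB97M-V/def2-TZVP//B3LYP-D3(BJ)/def2-SVP in the gas phase.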